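`c1coc(-c2ccc[n:9][c:7]2[N:5]=[N+:4]=[N-:6])c1>>c1coc(-c2ccc[n:9]3[n:6][n:4][n:5][c:7]23)c1`

`C[Si](C)(C)Cc1ccc[n:9][c:7]1[N:5]=[N+:4]=[N-:6]>>C[Si](C)(C)Cc1ccc[n:9]2[c:7]1[n:5][n:4][n:6]2`

As drawn, from left to right, either reaction is an azide-tetrazole ring closure.

The 2-furyl member and the (trimethylsilyl)methyl member differ in one group on the pyridine ring, and that is the single change between the two drawings. In the 2-furyl member this group is a furan ring, bonded through the carbon beside its oxygen. In the (trimethylsilyl)methyl member it is a methylene carbon that carries a silicon atom with three methyl groups. Everything else in the two starting molecules is the same: a pyridine with an azide on C7, the ring carbon bonded to the ring nitrogen N9. The azide chain runs from C7 through N5 and N4 to the end nitrogen N6. The ring closes between N6 and N9: N9-N6 forms, and no bond breaks as drawn. C7-N5 gains double-bond character. The changed group stands on the ring carbon beside C7. That carbon is one bond from C7 and two from N9, and neither it nor the group gains or loses a bond. Each product keeps its group on that carbon and has a new five-membered ring of N9, N6, N4, N5 and C7, fused to the six-membered pyridine ring through N9 and C7.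

The geometries come from B3LYP-D3(BJ)/def2-SVP for both levels; no lower barrier is named where the two lie within 1.0 kcal/mol; the kind of energy and the medium stay the same throughout: electronic energy, in the gas phase; for either member a barrier is the height above the reactant at its lowest located minimum.

The 2-furyl member comes to a barrier of 19.3 kcal/mol at B3LYP/def2-SVP, the (trimethylsilyl)methyl member to one of 20.6 kcal/mol; the gap is 1.3 kcal/mol, and the lower barrier is the 2-furyl member's.

At B3LYP-D3(BJ)/def2-SVP one finds a barrier of 18.7 kcal/mol for the 2-furyl member and of 20.0 kcal/mol for the (trimethylsilyl)methyl member; the 2-furyl member's is the lower by 1.3 kcal/mol.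

With the change of level the 2-furyl member's barrier moves by -0.6 kcal/mol and the (trimethylsilyl)methyl member's by -0.6 kcal/mol: taken as the (trimethylsilyl)methyl member's barrier less the 2-furyl member's, the gap is +1.3 kcal/mol before the change and after, the same to the tenth.

Taking the counted pairs of the class together, 424 pairs of 368 reactions, a single barrier moves by a median of 0.6 kcal/mol, the gap of a pair by a median of 0.1 kcal/mol, signs left aside; eight of ten gaps stay within 0.1 kcal/mol; 86 of the pairs have a gap that is called at B3LYP/def2-SVP: at B3LYP-D3(BJ)/def2-SVP the order is kept in 79 of these, turned round in none and too close to call in 7; this pair is one of those counted.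

Should a further pair of this class come up, the gap at B3LYP-D3(BJ)/def2-SVP is usually found within 0.1 kcal/mol of the gap at B3LYP/def2-SVP; a single barrier is another matter: its median move, 0.6 kcal/mol, is at least twice the gap's, 0.1 kcal/mol; how true either level is lies outside these numbers.

The gap of this pair moves by 0.0 kcal/mol, which lies within the 0.1 kcal/mol that covers eight cases of ten; the pair's order holds: the 2-furyl member has the lower barrier at B3LYP/def2-SVP and at B3LYP-D3(BJ)/def2-SVP.

How often such an estimate holds was counted on some computed cases of the class; for further cases it may hold less often.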